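`COC(=O)[CH:6]=[N+:7]=[N-:3].CC[C:1]#[C:4]C`

The alkyne `C[C:4]#[C:1]CC` carries an ethyl group on C1 and a methyl group on C4. Its partner is a diazo compound with one hydrogen and one other group on its carbon, C6: the methoxycarbonyl group in `COC(=O)C=[N+]=[N-]`, the methyl group in `CC=[N+]=[N-]`. That one group is the whole change, and it sits directly on an atom that gains a bond. The two reactions as drawn are `COC(=O)[CH:6]=[N+:7]=[N-:3].CC[C:1]#[C:4]C>>CC[C:1]1=[C:4](C)[C@@H:6](C(=O)OC)[N:7]=[N:3]1` and `C[CH:6]=[N+:7]=[N-:3].CC[C:1]#[C:4]C>>CC[C:1]1=[C:4](C)[C@H:6](C)[N:7]=[N:3]1`. C6-C4 forms, N3-C1 forms, and a ring of five atoms closes.

What should the group on C6 do to the barrier? From the structures one would expect the main interaction to run from the filled orbital of the diazo unit into the empty orbital of the alkyne. The forecaster reasoned that a methyl group on C6 would push that filled orbital up. It reasoned that the ester would pull electron density from C6 and bring that orbital down, and that the alkyne would be too weak a donor to make up for this. The forecaster argued that the ester would also give up part of its conjugation as C6 bends toward C4. The forecaster concluded that the methyl member would have the clearly lower barrier. The forecaster guessed a size for the gap as well.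

The setting, unless another is named: electronic energy, ωB97M-V/def2-TZVP//B3LYP-D3(BJ)/def2-SVP, the gas phase, with a barrier measured from the separated molecules. The blind forecast that the methyl member would have the lower barrier holds: the barrier in electronic energy above the separated molecules at ωB97M-V/def2-TZVP//B3LYP-D3(BJ)/def2-SVP in the gas phase for the methyl member, 17.5 kcal/mol, is lower than that for the methoxycarbonyl member, 21.4 kcal/mol. On the size of the gap, the blind forecast of 4.0 kcal/mol for the gap by which the methyl member would lie below the other, both barriers taken in electronic energy above the separated molecules at ωB97M-V/def2-TZVP//B3LYP-D3(BJ)/def2-SVP in the gas phase, came out 0.1 kcal/mol too large, which counts as a hit. In the calculation, the barrier in electronic energy above the separated molecules at ωB97M-V/def2-TZVP//B3LYP-D3(BJ)/def2-SVP in the gas phase of the methoxycarbonyl member lies 3.9 kcal/mol above that of the methyl member. Beside that, the barrier in electronic energy above the separated molecules at B3LYP-D3(BJ)/def2-SVP in the gas phase for the methyl member, 14.4 kcal/mol, is lower than that for the methoxycarbonyl member, 17.0 kcal/mol.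

How far along is each member at its transition state? By bond order is meant the Wiberg bond order in the IAO basis, by charge the IAO charge, at B3LYP-D3(BJ)/def2-SVP. The transition state is early in both members. The two members are about the same in the mean share of their change in bond order that the two forming bonds have made and the charge on C1, all at the transition state.

How do the two forming bonds stand against each other? At the transition state of the methoxycarbonyl member, C6-C4 and N3-C1 are about equally far along. Across the pair, the synchronicity at the transition state of the methoxycarbonyl member, 0.97, is larger than that at the transition state of the methyl member, 0.89.

Where does the step end? The reaction energy in electronic energy between the separate, relaxed molecules of the two sides at ωB97M-V/def2-TZVP//B3LYP-D3(BJ)/def2-SVP in the gas phase for the methoxycarbonyl member, -48.5 kcal/mol, is higher than that for the methyl member, -58.4 kcal/mol.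

That leaves the charges, starting on the atom that bears the group. The charge on C6 at the transition state of the methoxycarbonyl member, -0.18 e, is more negative than that at the transition state of the methyl member, -0.13 e. At the other end of C6-C4, the charge on C4 at the transition state of the methoxycarbonyl member, -0.06 e, is more positive than that at the transition state of the methyl member, -0.09 e. On the terminal nitrogen, the charge on N3 at the transition state of the methyl member, -0.12 e, is more negative than that at the transition state of the methoxycarbonyl member, -0.06 e.

Does the charge on N3 at the transition state go along with the barrier here?

In this pair the lower barrier in electronic energy above the separated molecules at ωB97M-V/def2-TZVP//B3LYP-D3(BJ)/def2-SVP in the gas phase goes with the more negative charge on N3 at the transition state.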